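The forecaster saw two drawn molecules, the product, the list of bonds that change and the method. It saw no energy, no length and no charge from the calculation.

What do the structures show? Partner A is `C/C=C(/C)[NH2:7]`, which bears N7 and H7, and partner B is `C[N:4]=[O:9]`, which bears N4 and O9. In the product `C/C=C(/C)[NH:7][N:4](C)[OH:9]` the two nitrogen atoms are joined and the hydrogen sits on oxygen. N4-N7 forms, O9-H7 forms, N7-H7 breaks. The reacting atoms N4, N7, H7 and O9 close a ring of four atoms at the transition state.

How did the forecaster get from there to a barrier? The forecaster pictured N7 attacking N4 while H7 moves over to O9. It reasoned that the lone pair on N7 is partly shared with the neighbouring double bond, which should dampen the attack. The forecaster judged the nitroso nitrogen a good place to attack and the oxygen a competent taker of the proton. The cost was expected to come from the four-membered ring, where the proton would have to pass at an angle that is not linear. The forecaster thought that bonding between the two nitrogens running ahead of the proton transfer should take something off that cost.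

What did it say of the geometry? The forecaster expected N4-N7 to be contracted at the transition state yet still longer than a single bond. N7-H7 was expected to be stretched, with the proton about midway to O9. The forecaster reasoned that both events would be about equally incomplete, so that the transition state should be central.

Now the optimised saddle point, bond by bond. Between the two nitrogens it has N4-N7 measuring 1.57 Å at the transition state, set against N4-N7 measuring 1.38 Å at the product end of the path. On this distance, the blind forecast of 1.70 Å for N4-N7 at the transition state came out 0.13 Å too long, which counts as a hit.

The bond that gives up the hydrogen comes next. The path begins with N7-H7 measuring 1.02 Å at the reactant end of the path, and the saddle point shows N7-H7 measuring 1.15 Å at the transition state. The forecast of 1.22 Å for N7-H7 came out 0.07 Å too long, which counts as a hit. On the oxygen side the calculation finds O9-H7 measuring 1.48 Å, and the path closes with O9-H7 measuring 0.98 Å at the product end of the path. At the transition state the proton thus sits nearer to N7 than the guess of about midway had placed it.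

How far has each bond come? A convention is needed here: charges are IAO charges and bond orders are Wiberg bond orders in the IAO basis, at B3LYP-D3(BJ)/def2-SVP. By that count N4-N7 has made 79% of its change in bond order at the transition state, while N7-H7 has made 33% of its change in bond order. For the new bond to oxygen, O9-H7 has made 31% of its change in bond order. Against the guess that both events would be about equally incomplete, the bonding between the nitrogens has come further than the proton transfer. As for the sequence, along the path N4-N7 changes before N7-H7, and along the path N7-H7 and O9-H7 change together. On average the three forming and breaking bonds stand at 48% of their change in bond order at the transition state. Regarding the place of the saddle point on the path, the blind forecast that the transition state would be central holds: this is a central transition state.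

Where does the charge go? Partner A has given up 0.52 e of charge at the transition state. The oxygen starts as O9 with a charge of -0.25 e at the reactant end of the path and arrives as O9 with a charge of -0.63 e at the transition state.

How high is the climb? For the energies, barriers are counted from the complex of the two partners; unless something else is named they are given in electronic energy, in the gas phase, at ωB97M-V/def2-TZVP//B3LYP-D3(BJ)/def2-SVP. The step itself ends with a reaction energy of -0.9 kcal/mol in electronic energy between the minima at the two ends of the path at ωB97M-V/def2-TZVP//B3LYP-D3(BJ)/def2-SVP in the gas phase. Across the three methods, keeping the structures of the saddle point and of the minima on both sides as B3LYP-D3(BJ)/def2-SVP gave them, the barrier in electronic energy above the complex of the two partners in the gas phase is 43.3 kcal/mol at B3LYP-D3(BJ)/def2-SVP, 42.0 kcal/mol at M06-2X/def2-TZVP and 42.5 kcal/mol at ωB97M-V/def2-TZVP. Against that last value, the blind forecast of 29.0 kcal/mol for the barrier in electronic energy above the complex of the two partners at ωB97M-V/def2-TZVP//B3LYP-D3(BJ)/def2-SVP in the gas phase came out 13.5 kcal/mol too low.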